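`O=[c:1]1[o:3][c:8](-c2ccc(Cl)cc2)[n:9][n:4]1C1CC1`

C1 carries a doubly bonded oxygen, C8 carries a chlorophenyl group, and N4 carries a cyclopropyl group. The ring of `O=[c:1]1[o:3][c:8](-c2ccc(Cl)cc2)[n:9][n:4]1C1CC1` has five members. O3 stands between C1 and C8, N9 stands between C8 and N4, and N4 is bonded to C1 as well.

What does the step do to this ring? As drawn, it is `O=[c:1]1[o:3][c:8](-c2ccc(Cl)cc2)[n:9][n:4]1C1CC1>>O=[C:1]=[O:3].Clc1ccc([C:8]#[N+:9][N-:4]C2CC2)cc1`. The bonds C8-O3 and N4-C1 break. C1 departs with its two oxygens, and the chlorophenyl group and the cyclopropyl group stay at the two ends of the chain C8, N9, N4. As drawn, from left to right, this step is a loss of carbon dioxide from a 1,3,4-oxadiazol-2(3H)-one to a nitrile imine.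

What should this cost? The forecaster reasoned that the delocalised ring and the amide-type N4-C1 bond would resist being pulled apart. It assumed that the step would need forcing thermal conditions. The forecaster thought that carbon dioxide would win back much of the cost. It judged that the nitrile imine would be a high-energy dipole and that the overall balance would stay uphill.

How high is the saddle point? What follows is electronic energy at ωB97M-V/def2-TZVP on geometries from B3LYP-D3(BJ)/def2-SVP in the gas phase, with each barrier counted from the reactant at its lowest located minimum, wherever nothing else is named. The climb from the ring comes to a barrier of 61.7 kcal/mol above the reactant at its lowest located minimum, in electronic energy at ωB97M-V/def2-TZVP//B3LYP-D3(BJ)/def2-SVP in the gas phase. The blind forecast of 40.0 kcal/mol for the barrier in electronic energy above the reactant at its lowest located minimum at ωB97M-V/def2-TZVP//B3LYP-D3(BJ)/def2-SVP in the gas phase was 21.7 kcal/mol too low.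

Which kind of energy is being quoted? The bare electronic figure is only the first of several for this one saddle point. First comes a barrier of 58.4 kcal/mol above the reactant at its lowest located minimum, in electronic energy with zero-point energy at ωB97M-V/def2-TZVP//B3LYP-D3(BJ)/def2-SVP in the gas phase. The enthalpy of activation is the heat content of the saddle point minus that of the reactant, with vibrational, rotational and translational energy counted in. Next comes a barrier of 59.2 kcal/mol above the reactant at its lowest located minimum, in enthalpy at ωB97M-V/def2-TZVP//B3LYP-D3(BJ)/def2-SVP in the gas phase. The step then has a barrier of 56.7 kcal/mol above the reactant at its lowest located minimum, in free energy (harmonic, 1 atm) at ωB97M-V/def2-TZVP//B3LYP-D3(BJ)/def2-SVP in the gas phase. Another treatment of the soft vibrations brings a barrier of 57.4 kcal/mol above the reactant at its lowest located minimum, in free energy (low modes after Grimme, 1 atm) at ωB97M-V/def2-TZVP//B3LYP-D3(BJ)/def2-SVP in the gas phase. The standard state is the last thing to vary, with a barrier of 56.7 kcal/mol above the reactant at its lowest located minimum, in free energy (harmonic, 1 M) at ωB97M-V/def2-TZVP//B3LYP-D3(BJ)/def2-SVP in the gas phase and a barrier of 57.4 kcal/mol above the reactant at its lowest located minimum, in free energy (low modes after Grimme, 1 M) at ωB97M-V/def2-TZVP//B3LYP-D3(BJ)/def2-SVP in the gas phase.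

What happens when the method varies and the structures stay? One set of structures, the saddle point and the minima on both sides as optimised at B3LYP-D3(BJ)/def2-SVP, gives a barrier in electronic energy above the reactant at its lowest located minimum in the gas phase of 55.4 kcal/mol at B3LYP-D3(BJ)/def2-SVP, 56.1 kcal/mol at B3LYP/6-31G(d), 60.4 kcal/mol at M06-2X/def2-TZVP, 61.7 kcal/mol at PBE0-D3(BJ)/def2-SVP and 61.7 kcal/mol at ωB97M-V/def2-TZVP. Measured against the level of the geometries, from B3LYP-D3(BJ)/def2-SVP to B3LYP/6-31G(d)//B3LYP-D3(BJ)/def2-SVP the barrier, counted from the reactant at its lowest located minimum, moves by 0.7 kcal/mol: the two values count as about the same; both barriers are in electronic energy in the gas phase. In the next comparison, from B3LYP-D3(BJ)/def2-SVP to M06-2X/def2-TZVP//B3LYP-D3(BJ)/def2-SVP the barrier, counted from the reactant at its lowest located minimum, rises by 5.0 kcal/mol; both barriers are in electronic energy in the gas phase. The remaining comparison is this: from B3LYP-D3(BJ)/def2-SVP to PBE0-D3(BJ)/def2-SVP//B3LYP-D3(BJ)/def2-SVP the barrier, counted from the reactant at its lowest located minimum, rises by 6.3 kcal/mol; both barriers are in electronic energy in the gas phase.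

Where does the step lead? The path closes with a reaction energy that comes to 47.5 kcal/mol between the minima at the two ends of the path, in electronic energy at ωB97M-V/def2-TZVP//B3LYP-D3(BJ)/def2-SVP in the gas phase. Its geometries also give a reaction energy that comes to 41.3 kcal/mol between the minima at the two ends of the path, in electronic energy at B3LYP-D3(BJ)/def2-SVP in the gas phase. The products have a reaction energy that comes to 51.6 kcal/mol between the separate, relaxed molecules of the two sides, in electronic energy at ωB97M-V/def2-TZVP//B3LYP-D3(BJ)/def2-SVP in the gas phase. On the balance of the whole step, the blind forecast of 18.0 kcal/mol for the reaction energy in electronic energy between the separate, relaxed molecules of the two sides at ωB97M-V/def2-TZVP//B3LYP-D3(BJ)/def2-SVP in the gas phase was 33.6 kcal/mol too low.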